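What sits on the atoms that react? The reaction as drawn is `Fc1ccc([N:5]=[N+:4]=[N-:7])cc1.C[C:9]([N+](=O)[O-])=[CH2:2]>>C[C@@:9]1([N+](=O)[O-])[N:7]=[N:4][N:5](c2ccc(F)cc2)[CH2:2]1`. On the alkene, C9 carries a methyl group and a nitro group, while C2 is a bare methylene end. On the azide, N5 carries the para-fluorophenyl ring and N7 is the terminal nitrogen. As drawn, from left to right, this step is a 1,3-dipolar cycloaddition of an azide to an alkene. N5-C2 forms, N7-C9 forms, and C2-C9 and N4-N5 drop to single bonds. The product holds a ring of five atoms: C9, N7, N4, N5 and C2.

What has to be known before trusting any estimate? The forecaster reasoned that the nitro group would make the alkene strongly electron-poor and, mistakenly, that the azide's density should be largest on N7, when an azide's nucleophilic end is in fact the substituted nitrogen, here N5. From that mistaken premise, it reasoned that the match would send N7 to C2. On the same premise, the forecaster argued that bonding N7 to C9 would lose part of that supposed match. It expected the fluorophenyl group on N5 to lower the azide's donor ability slightly. The forecaster concluded that the barrier should stand clearly above those of well-matched additions. The forecaster reasoned that pi bonds giving way to sigma bonds would release plenty of energy. It expected the new ring, the substituents on C9 and the nitro group's lost conjugation to trim that release.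

So how high is the climb, and counted how? What follows is electronic energy at ωB97M-V/def2-TZVP on geometries from B3LYP-D3(BJ)/def2-SVP in the gas phase wherever nothing else is named, with each barrier counted from the separated molecules. The calculation finds a barrier in electronic energy above the separated molecules at ωB97M-V/def2-TZVP//B3LYP-D3(BJ)/def2-SVP in the gas phase that comes to 16.2 kcal/mol. The blind forecast of 21.0 kcal/mol for the barrier in electronic energy above the separated molecules at ωB97M-V/def2-TZVP//B3LYP-D3(BJ)/def2-SVP in the gas phase came out 4.8 kcal/mol too high.

Is that the only number to quote? Adding zero-point energy brings a barrier in electronic energy with zero-point energy above the separated molecules at ωB97M-V/def2-TZVP//B3LYP-D3(BJ)/def2-SVP in the gas phase that comes to 17.2 kcal/mol. Enthalpy brings a barrier in enthalpy above the separated molecules at ωB97M-V/def2-TZVP//B3LYP-D3(BJ)/def2-SVP in the gas phase that comes to 16.7 kcal/mol. Free energy then brings a barrier in free energy (harmonic, 1 atm) above the separated molecules at ωB97M-V/def2-TZVP//B3LYP-D3(BJ)/def2-SVP in the gas phase that comes to 30.3 kcal/mol.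

What of the soft vibrations? The treatment of low modes after Grimme gives each vibration an entropy between that of a harmonic oscillator and that of a free rotor, closer to the rotor the softer the vibration, while zero-point energy and enthalpy stay harmonic. That treatment yields a barrier in free energy (low modes after Grimme, 1 atm) above the separated molecules at ωB97M-V/def2-TZVP//B3LYP-D3(BJ)/def2-SVP in the gas phase that comes to 31.1 kcal/mol. The standard state still has to be named, and the harmonic treatment gives a barrier in free energy (harmonic, 1 M) above the separated molecules at ωB97M-V/def2-TZVP//B3LYP-D3(BJ)/def2-SVP in the gas phase that comes to 28.4 kcal/mol. Low modes after Grimme give a barrier in free energy (low modes after Grimme, 1 M) above the separated molecules at ωB97M-V/def2-TZVP//B3LYP-D3(BJ)/def2-SVP in the gas phase that comes to 29.2 kcal/mol.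

And how much hangs on the method? On the geometries optimised at B3LYP-D3(BJ)/def2-SVP, the saddle point's and those of the minima on both sides, the barrier in electronic energy above the separated molecules in the gas phase comes to 11.3 kcal/mol at B3LYP-D3(BJ)/def2-SVP, 9.8 kcal/mol at B3LYP-D3(BJ)/6-31G(d), 15.3 kcal/mol at B3LYP-D3(BJ)/def2-TZVP, 13.4 kcal/mol at M06-2X/6-31G(d) and 16.2 kcal/mol at ωB97M-V/def2-TZVP. Step by step, going from B3LYP-D3(BJ)/def2-SVP to B3LYP-D3(BJ)/6-31G(d)//B3LYP-D3(BJ)/def2-SVP, in electronic energy in the gas phase, lowers the barrier, counted from the separated molecules, by 1.5 kcal/mol. Next, going from B3LYP-D3(BJ)/def2-SVP to B3LYP-D3(BJ)/def2-TZVP//B3LYP-D3(BJ)/def2-SVP, in electronic energy in the gas phase, raises the barrier, counted from the separated molecules, by 4.0 kcal/mol. With a change of functional, going from B3LYP-D3(BJ)/def2-SVP to M06-2X/6-31G(d)//B3LYP-D3(BJ)/def2-SVP, in electronic energy in the gas phase, raises the barrier, counted from the separated molecules, by 2.1 kcal/mol.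

Where does the step lead? The path ends with a reaction energy of -19.5 kcal/mol in electronic energy between the minima at the two ends of the path at B3LYP-D3(BJ)/def2-SVP in the gas phase. It also shows a reaction energy of -24.3 kcal/mol in electronic energy between the minima at the two ends of the path at ωB97M-V/def2-TZVP//B3LYP-D3(BJ)/def2-SVP in the gas phase. The two sides show a reaction energy of -29.5 kcal/mol in electronic energy between the separate, relaxed molecules of the two sides at ωB97M-V/def2-TZVP//B3LYP-D3(BJ)/def2-SVP in the gas phase. On that figure, the blind forecast of -24.0 kcal/mol for the reaction energy in electronic energy between the separate, relaxed molecules of the two sides at ωB97M-V/def2-TZVP//B3LYP-D3(BJ)/def2-SVP in the gas phase came out 5.5 kcal/mol too high.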